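The bromo member is drawn as `Fc1c(F)c(F)c([C:7]#[N+:8][S-:6])c(F)c1F.C[C:1]#[C:3]Br>>C[c:1]1[c:7](-c2c(F)c(F)c(F)c(F)c2F)[n:8][s:6][c:3]1Br`, and the hydroxymethyl member as `Fc1c(F)c(F)c([C:7]#[N+:8][S-:6])c(F)c1F.C[C:1]#[C:3]CO>>C[c:1]1[c:7](-c2c(F)c(F)c(F)c(F)c2F)[n:8][s:6][c:3]1CO`.

One class holds both reactions shown: taken from left to right as drawn, either one is a 1,3-dipolar cycloaddition of a nitrile sulfide to an alkyne.

Both reactions have the same nitrile sulfide on the left-hand side: C7 bears a pentafluorophenyl ring and is triple-bonded to N8, and N8 is bonded to S6, with a formal positive charge on N8 and a formal negative charge on S6. Beside it stands an alkyne with a methyl group on C1 and a triple bond between C1 and C3. The right-hand side of each reaction is a single molecule. That molecule contains a five-membered ring with one nitrogen and one sulfur among its atoms, and it carries no formal charges. In both members, C7-C1 forms and S6-C3 forms, and these two new bonds close the ring. The triple bonds C7-N8 and C1-C3 of the left-hand side are gone from the right-hand side, and each of these atom pairs remains bonded within the ring. The one group that is changed stands on C3: a bromine atom in the bromo member, and a hydroxymethyl group, attached through its methylene carbon, in the hydroxymethyl member. On the left-hand side this group is bonded to C3 as an alkyne carbon. On the right-hand side it is bonded to C3 as a ring carbon next to S6. In each member, the group therefore sits directly on an atom whose bonds change.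

Two reaction energies within 1.0 kcal/mol of each other are too close to call; otherwise the more negative one is named as the lower; the four reaction energies are electronic energies, computed for the gas phase; one definition serves both members: right-hand side less left-hand side, taken between the separate, relaxed molecules of the two sides; the structures of reactants and products were optimised once, at B3LYP-D3(BJ)/def2-SVP, and both levels use them.

At B3LYP-D3(BJ)/def2-SVP the reaction energy of the bromo member is -82.2 kcal/mol and that of the hydroxymethyl member -79.9 kcal/mol; the bromo member's reaction energy is the lower of the two, by 2.3 kcal/mol.

The bromo member has a reaction energy of -91.5 kcal/mol at ωB97M-V/def2-TZVP, the hydroxymethyl member one of -88.2 kcal/mol: a difference of 3.3 kcal/mol, and the bromo member lies lower.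

Subtracting the bromo member's reaction energy from the hydroxymethyl member's gives the energy of a formal exchange: the hydroxymethyl member's reaction forwards, the bromo member's backwards.

The step from B3LYP-D3(BJ)/def2-SVP to ωB97M-V/def2-TZVP changes the reaction energy of the bromo member by -9.3 kcal/mol and that of the hydroxymethyl member by -8.3 kcal/mol; the difference between the two changes by 1.0 kcal/mol, from +2.3 kcal/mol to +3.3 kcal/mol.

The count for this class covers 363 pairs built from 281 reactions: a pair's difference changes by a median of 0.5 kcal/mol, against 6.6 kcal/mol for a reaction energy alone, both as sizes; in eight pairs out of ten the change is 1.1 kcal/mol or less; a lower member can be named at B3LYP-D3(BJ)/def2-SVP in 186 pairs: at ωB97M-V/def2-TZVP the same member is lower in 164, the other in 6, and the call is too close in 16; this pair was itself counted.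

For a pair of the class that was not counted, estimate the difference at ωB97M-V/def2-TZVP by the one at B3LYP-D3(BJ)/def2-SVP; eight times out of ten the two lie within 1.1 kcal/mol; the ranking is kept in 164 of 186 ranked pairs; single reaction energies are shifted at least twice as much, 6.6 kcal/mol against 0.5 kcal/mol in the median; what is measured is the change of level, not the error of either level.

For this pair the rule is off by 1.0 kcal/mol, a miss within the 1.1 kcal/mol that covers eight pairs in ten; the ranking is the same both times: the bromo member lies lower at B3LYP-D3(BJ)/def2-SVP and at ωB97M-V/def2-TZVP.

How often such an estimate holds was counted on some computed cases of the class; for further cases it may hold less often.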